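We start at the reactant end of the path, and we put the whole step on the board: `CCC[C:4](=[CH2:3])[N-:9][N+:2]#[C:6]C>>CCC[C:4]1=[N:9][N:2]=[C:6](C)[CH2:3]1`. As drawn, from left to right, this step is a 1,5-electrocyclisation of an N-vinyl nitrile imine.

Let us read the left side atom by atom, along its chain. C4 carries the propyl group and is double-bonded to the methylene carbon C3. C4 is also singly bonded to N9, and N9 bears the formal negative charge. N9 is joined to N2, which bears the formal positive charge, and N2 is triple-bonded to C6. C6 carries the methyl group. So the two ends of the chain are C3 and C6, and these are the two atoms we want to watch.

Now the right side. The product as drawn holds a five-membered ring with two nitrogen atoms side by side in it. Going round, C4 is double-bonded to N9, N9 is singly bonded to N2, N2 is double-bonded to C6, C6 is bonded to C3, and C3 is bonded back to C4. C4 keeps the propyl group and C6 keeps the methyl group. C6-C3 is the one bond that forms, and it closes the ring. The drawings differ elsewhere too: N9-C4 rises to a double bond, C4-C3 drops to a single bond, and C6-N2, triple on the left, is double on the right. The formal charges on N9 and N2 are absent from the right side.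

Two conventions go on the board before we walk the path. The level is B3LYP-D3(BJ)/def2-SVP in the gas phase and the energies are given in electronic energy, unless something else is named; a barrier is counted from the minimum at the reactant end of the path. Bond orders are Wiberg bond orders in the IAO basis and charges are IAO charges.

The path runs in one stage. Where does the transition state lie? The transition state comes at 30% of the stretch of the path in which the bonds change. How high does it stand? The climb comes to a barrier of 17.7 kcal/mol in electronic energy above the minimum at the reactant end of the path at B3LYP-D3(BJ)/def2-SVP in the gas phase. Beside it stands a barrier of 14.4 kcal/mol in electronic energy above the minimum at the reactant end of the path at ωB97M-V/def2-TZVP//B3LYP-D3(BJ)/def2-SVP in the gas phase.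

How far has the bond change come at that saddle point? Judged by how far the bond change has come at the transition state, 27% (under 40% early, over 60% late), the transition state is early; the per cent of the stretch says where it lies on the way, which is another measure.

And where on the way does the new ring bond reach the middle of its change? C6-C3 is half changed at 48% of the stretch of the path in which the bonds change. Keep an eye on C6-C3 here: 49% into the stretch of the path in which the bonds change, the electronic energy at B3LYP-D3(BJ)/def2-SVP in the gas phase stands at 13.7 kcal/mol above the minimum at the reactant end of the path; C6-C3 is 2.21 Å long (bond order 0.55). Stay with C6-C3 at the next point: 99% into that stretch the energy stands at -24.9 kcal/mol; C6-C3 is 1.66 Å long (bond order 0.96).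

The point at 99% of that stretch is not the path's end: its energy stands 14.5 kcal/mol above the minimum at the product end of the path. The whole step shows a reaction energy in electronic energy between the minima at the two ends of the path at B3LYP-D3(BJ)/def2-SVP in the gas phase that comes to -39.4 kcal/mol. On the same geometries the more reliable ωB97M-V/def2-TZVP gives this step a reaction energy of -50.6 kcal/mol.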